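As drawn, the anion `CC[S-:5]` carries its formal negative charge on sulfur S5, which bears an ethyl group. Its partner `C=C[CH2:6][F:7]` has fluorine F7 on the methylene carbon C6, and C6 is joined directly to a vinyl group. The products are the thioether `C=C[CH2:6][S:5]CC` and the fluoride ion `[F-:7]`. In this one step the S5-C6 bond forms and the C6-F7 bond breaks.

From the structures alone, the forecaster reasoned that a large, polarizable sulfur should attack a saturated carbon readily. It reasoned that the neighbouring vinyl group should ease the passage over the saddle point. Against this, the forecaster argued that fluoride should be a reluctant leaving group, since its bond to carbon was thought to be strong. The barrier was therefore expected to lie in a middle range. For the energy balance, the forecaster thought that giving up a carbon-fluorine bond for a carbon-sulfur bond should cost energy. It reasoned further that a polar continuum should stabilise the small fluoride ion better than the diffuse thiolate, so that the step as a whole would release energy.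

A convention is needed before any value is quoted: unless something else is named, an energy here is an electronic energy at ωB97M-V/def2-TZVP on geometries from B3LYP-D3(BJ)/ma-def2-SVP (with p functions on hydrogen) in a conductor-like polarizable continuum model of acetonitrile, and a barrier is counted from the separated molecules; the geometries were optimised in that medium too. In that convention the computed saddle point gives a 19.5 kcal/mol barrier in electronic energy above the separated molecules at ωB97M-V/def2-TZVP//B3LYP-D3(BJ)/ma-def2-SVP (with p functions on hydrogen) in a conductor-like polarizable continuum model of acetonitrile. On this quantity, the blind forecast of 20.0 kcal/mol for the barrier in electronic energy above the separated molecules at ωB97M-V/def2-TZVP//B3LYP-D3(BJ)/ma-def2-SVP (with p functions on hydrogen) in a conductor-like polarizable continuum model of acetonitrile was 0.5 kcal/mol too high, which counts as a hit. The energy balance of the step comes out as a -11.5 kcal/mol reaction energy in electronic energy between the separate, relaxed molecules of the two sides at ωB97M-V/def2-TZVP//B3LYP-D3(BJ)/ma-def2-SVP (with p functions on hydrogen) in a conductor-like polarizable continuum model of acetonitrile. The blind forecast of -16.0 kcal/mol for the reaction energy in electronic energy between the separate, relaxed molecules of the two sides at ωB97M-V/def2-TZVP//B3LYP-D3(BJ)/ma-def2-SVP (with p functions on hydrogen) in a conductor-like polarizable continuum model of acetonitrile was 4.5 kcal/mol too low.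

The same saddle point can be quoted in other ways, and the starting point of the count is one of them. The two partners form a complex ahead of the saddle point, and the optimised structures yield a 22.3 kcal/mol barrier in electronic energy above the complex of the two partners at ωB97M-V/def2-TZVP//B3LYP-D3(BJ)/ma-def2-SVP (with p functions on hydrogen) in a conductor-like polarizable continuum model of acetonitrile. At the level of the geometries themselves, counted from the complex of the two partners the barrier in electronic energy at B3LYP-D3(BJ)/ma-def2-SVP (with p functions on hydrogen) in a conductor-like polarizable continuum model of acetonitrile is 2.5 kcal/mol higher than counted from the separated molecules. Keep basis-set superposition in mind: with a double-zeta basis, partners that sit close use each other's basis functions, so the complex and the saddle point both come out a few kcal/mol too low relative to the separated molecules.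

The remaining variable covered by the calculations is the level of theory applied to fixed geometries. What each level returns for this substitution is set side by side as follows: with the saddle point and the minima on both sides kept as optimised at B3LYP-D3(BJ)/ma-def2-SVP (with p functions on hydrogen), the barrier in electronic energy above the separated molecules in a conductor-like polarizable continuum model of acetonitrile comes to 12.1 kcal/mol at B3LYP-D3(BJ)/ma-def2-SVP (with p functions on hydrogen), 21.9 kcal/mol at M06-2X/def2-TZVP, 20.2 kcal/mol at ωB97X-D/def2-TZVP and 19.5 kcal/mol at ωB97M-V/def2-TZVP.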